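`C[N:4]([CH2:2][CH:5]=[CH2:9])[C:3](c1ccccc1Cl)=[CH2:7]`

Study note to self, read from the structures first. N4 carries a methyl group and two carbon arms. One arm starts at C2, a methylene joined to C5, and C5 is double-bonded to the methylene end C9. The other arm starts at C3, which bears the ortho-chlorophenyl group and is double-bonded to the methylene end C7.

The step as drawn: `C[N:4]([CH2:2][CH:5]=[CH2:9])[C:3](c1ccccc1Cl)=[CH2:7]>>C/[N:4]=[C:3](/c1ccccc1Cl)[CH2:7][CH2:9][CH:5]=[CH2:2]`. As drawn, from left to right, this step is a Claisen-type [3,3]-sigmatropic rearrangement of an allyl vinyl or allyl aryl ether, sulfide or amine. C7-C9 forms and N4-C2 breaks. C3-N4 rises to a double bond and C2-C5 rises to a double bond, while C7-C3 drops to a single bond and C5-C9 drops to a single bond. At the transition state the reacting atoms form a ring of six atoms, with a boat shape.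

The forecaster reasoned that a weak carbon-nitrogen single bond and an enamine would be traded for a strong carbon-carbon single bond and a carbon-nitrogen double bond. The step should then be strongly downhill, and the transition state should be early. The forecaster argued that the methyl group on N4 would help the nitrogen lone pair push into the forming imine. That push should loosen N4-C2 before C7-C9 has really formed. The forecaster pictured a single saddle with no intermediate. The forecaster judged that the boat would be the less favourable arrangement and would add to the barrier. The forecaster guessed a value for the barrier from that.

Now the calculation. The bond orders are of Wiberg's kind, in the IAO basis. For the energies, unless the sentence names something else, read every energy as electronic energy at B3LYP-D3(BJ)/def2-SVP in the gas phase and every barrier as measured from the minimum at the reactant end of the path.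

The two bonds to watch are C7-C9 and N4-C2. 3% into the stretch of the path in which the bonds change, the electronic energy at B3LYP-D3(BJ)/def2-SVP in the gas phase stands at 22.5 kcal/mol above the minimum at the reactant end of the path; C7-C9 is 2.74 Å long (bond order 0.03), N4-C2 is 1.57 Å long (0.91).

Where does the transition state lie? 49% of the stretch of the path in which the bonds change lies before the transition state. The blind forecast that the transition state would be early does not hold: the two forming and breaking bonds have made 48% of their change in bond order at the transition state, on average: by that measure (under 40% early, over 60% late) it is central; where it lies on the way, in per cent of the stretch, is another measure.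

How high is the saddle point? The second level of the calculation shows a 49.4 kcal/mol barrier in electronic energy above the minimum at the reactant end of the path at ωB97M-V/def2-TZVP//B3LYP-D3(BJ)/def2-SVP in the gas phase. The path itself has a 44.4 kcal/mol barrier in electronic energy above the minimum at the reactant end of the path at B3LYP-D3(BJ)/def2-SVP in the gas phase. The blind forecast of 31.0 kcal/mol for the barrier in electronic energy above the minimum at the reactant end of the path at B3LYP-D3(BJ)/def2-SVP in the gas phase lies 13.4 kcal/mol under the calculated value.

Do N4-C2 and C7-C9 change together or one after the other? N4-C2 has made half of its change by 42% of the stretch of the path in which the bonds change, and C7-C9 has made half of its change by 59% of that stretch. On the sequence, the blind forecast that N4-C2 would change before C7-C9 along the path holds: along the path N4-C2 changes before C7-C9. The forecast that the path would run in one stage holds: the path runs in one stage.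

Back to C7-C9 and N4-C2 once more. 95% into the stretch of the path in which the bonds change, the electronic energy at B3LYP-D3(BJ)/def2-SVP in the gas phase stands at 20.3 kcal/mol above the minimum at the reactant end of the path; C7-C9 is 1.74 Å long (bond order 0.89), N4-C2 is 2.55 Å long (0.04). From the point at 95% of that stretch the energy has 24.2 kcal/mol yet to fall to the minimum at the product end of the path. The calculation gives a -3.9 kcal/mol reaction energy in electronic energy between the minima at the two ends of the path at B3LYP-D3(BJ)/def2-SVP in the gas phase.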